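The forecaster saw only the structures and the bonds that change. It saw no number from the calculation. The step as drawn is `CC(=O)Oc1ccc([C:5]2=[CH:4][C:8](=[O:10])[C:3](=[O:1])[O:6]2)cc1>>CC(=O)Oc1ccc([C:5]([CH:4]=[C:8]=[O:10])=[O:6])cc1.[C-:3]#[O+:1]`. The step drawn here, read from left to right, is a loss of carbon monoxide from a furan-2,3-dione to an alpha-oxoketene.

The reactant has a five-membered ring. Going round it one meets O6, C3, C8, C4 and C5. C3 and C8 each carry a carbonyl oxygen, O1 and O10, and C5 carries the aryl ring with its acetoxy group. Two bonds break, O6-C3 and C3-C8, and both sit at C3, which leaves with O1 as carbon monoxide. O6-C5 rises to a double bond and becomes the ketone of the product. C8-C4 rises to a double bond in the ketene and C3-O1 to a triple bond in carbon monoxide, while C4-C5 drops to a single bond.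

The forecaster reasoned that the aryl ring would conjugate with the forming carbonyl at C5 and with the developing ketene, and that this would ease the barrier. It reasoned that a carbon-oxygen bond and a carbon-carbon bond must both stretch a long way and that the ketene would be a high-energy cumulene, so the barrier should stay high and the step should need strong heating. The forecaster pictured C3-C8 stretched well beyond a single bond. The forecaster judged O6-C3 to be stretched but short of broken. The forecaster concluded that the transition state should be central, because the ring would by then have largely lost its two bonds while the new carbonyl and ketene units would be only partly developed.

Now to the calculation, and to the energies, which all come under one convention: unless something else is named, an energy here is an enthalpy at ωB97M-V/def2-TZVP on geometries from B3LYP-D3(BJ)/def2-SVP in the gas phase, and a barrier is counted from the reactant at its lowest located minimum. The climb out of the ring comes to a barrier in enthalpy above the reactant at its lowest located minimum at ωB97M-V/def2-TZVP//B3LYP-D3(BJ)/def2-SVP in the gas phase that comes to 26.1 kcal/mol. The blind forecast of 33.0 kcal/mol for the barrier in enthalpy above the reactant at its lowest located minimum at ωB97M-V/def2-TZVP//B3LYP-D3(BJ)/def2-SVP in the gas phase was 6.9 kcal/mol too high. For the whole step, from the ring to the two separate products, the calculation arrives at a reaction energy in enthalpy between the separate, relaxed molecules of the two sides at ωB97M-V/def2-TZVP//B3LYP-D3(BJ)/def2-SVP in the gas phase that comes to 11.6 kcal/mol.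

Next, the geometry around C3. On its oxygen side the ring begins with an O6-C3 distance of 1.39 Å at the reactant end of the path, and next comes an O6-C3 distance of 2.07 Å at the transition state. The forecast of 1.80 Å for O6-C3 was 0.27 Å too short. The link to the neighbouring carbonyl carbon has a C3-C8 distance of 1.56 Å at the reactant end of the path, set against a C3-C8 distance of 2.09 Å at the transition state. The forecast of 2.10 Å for C3-C8 was 0.01 Å too long, which counts as a hit.

That leaves the question of how far each bond has come. Charges are IAO charges and bond orders are Wiberg bond orders in the IAO basis, at B3LYP-D3(BJ)/def2-SVP. The two breaking bonds come in with a bond order of 0.25 for O6-C3 at the transition state and a bond order of 0.35 for C3-C8. Around the ring the same structure has a bond order of 1.55 for O6-C5 and a bond order of 1.45 for C8-C4. The departing carbon starts with 0.47 e on C3 at the reactant end of the path and arrives at 0.27 e on C3 at the transition state. The path has a single stage. O6-C3 is further along than C3-C8 at the transition state. In figures, O6-C3 stands at 75% of its change in bond order at the transition state, and C3-C8 stands at 60% of its change in bond order. On average the two breaking bonds stand at 68% of their change in bond order. The blind forecast that the transition state would be central does not hold: the transition state is late.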